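Note to self, for the level comparison. Bonds to break in `Fc1ccc(-[n:6]2[n:3][n:8][c:9](-c3ccccc3)[n:4]2)cc1>>Fc1ccc([N-:6][N+:4]#[C:9]c2ccccc2)cc1.[N:3]#[N:8]`: C9-N8 and N6-N3, two in all, and as drawn none has to be made.

The five-membered ring of `Fc1ccc(-[n:6]2[n:3][n:8][c:9](-c3ccccc3)[n:4]2)cc1` runs N6, N3, N8, C9, N4 and back to N6. N6 carries the fluorophenyl group, C9 the phenyl group. Cut the ring at C9-N8 and at N6-N3, and N3 and N8 come away on their own as `N#N`, drawn with a triple bond between them. What remains is the open chain `Fc1ccc([N-:6][N+:4]#[C:9]c2ccccc2)cc1`: the fluorophenyl group on N6, which now has a negative formal charge, N4 with a positive one, and a triple bond from N4 to C9, which still holds the phenyl group.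

As drawn, from left to right, this step is a loss of dinitrogen from a 2,5-disubstituted tetrazole to a nitrile imine.

The saddle point and the minima on both sides were optimised at B3LYP-D3(BJ)/def2-SVP in the gas phase; M06-2X/6-311+G(d,p) and ωB97M-V/def2-TZVP are single points on those structures. How high is the saddle point above the reactant? What does moving to each of the two single-point levels do to that barrier? And how large is the energy of the whole step at each of the three levels?

Bookkeeping first: energies are given in electronic energy at B3LYP-D3(BJ)/def2-SVP in the gas phase, unless something else is named, and a barrier is counted from the reactant at its lowest located minimum.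

Shifts come next, in the order of the names above. In electronic energy in the gas phase, the change from B3LYP-D3(BJ)/def2-SVP to M06-2X/6-311+G(d,p)//B3LYP-D3(BJ)/def2-SVP raises the barrier, counted from the reactant at its lowest located minimum, by 6.3 kcal/mol. Then the other single point: in electronic energy in the gas phase, the change from B3LYP-D3(BJ)/def2-SVP to ωB97M-V/def2-TZVP//B3LYP-D3(BJ)/def2-SVP raises the barrier, counted from the reactant at its lowest located minimum, by 8.6 kcal/mol.

With the shifts noted, I turn to the barriers themselves, in the same order of levels. Keeping the structures of the saddle point and of the minima on both sides as B3LYP-D3(BJ)/def2-SVP gave them, the barrier in electronic energy above the reactant at its lowest located minimum in the gas phase is 38.5 kcal/mol at B3LYP-D3(BJ)/def2-SVP, 44.8 kcal/mol at M06-2X/6-311+G(d,p) and 47.1 kcal/mol at ωB97M-V/def2-TZVP.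

Now the whole step, with `Fc1ccc([N-][N+]#Cc2ccccc2)cc1` and `N#N` as separate molecules on the right. For the reactant against those two, the calculation finds a reaction energy in electronic energy between the separate, relaxed molecules of the two sides at B3LYP-D3(BJ)/def2-SVP in the gas phase that comes to 21.6 kcal/mol. Next comes a reaction energy in electronic energy between the separate, relaxed molecules of the two sides at M06-2X/6-311+G(d,p)//B3LYP-D3(BJ)/def2-SVP in the gas phase that comes to 19.4 kcal/mol. The third figure is a reaction energy in electronic energy between the separate, relaxed molecules of the two sides at ωB97M-V/def2-TZVP//B3LYP-D3(BJ)/def2-SVP in the gas phase that comes to 23.1 kcal/mol.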